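I write both down and look. `C[C:1]([C:3]#N)=[C:5](N)[NH2:9]>>C[C:1]#[C:5]N.N#[C:3][NH2:9]` is the first reaction, and `[H]/N=[CH:7]/[CH2:4][OH:2]>>[O:2]=[CH2:4].N=[CH2:7]` is the second reaction. I take them one at a time.

The first reaction starts from one molecule, `C[C:1]([C:3]#N)=[C:5](N)[NH2:9]`. I read it atom by atom. C1 and C5 share a double bond. C1 bears a methyl group and a cyano group, and C3 is the carbon of that cyano group. C5 bears two amino groups. N9 is the nitrogen of one of them; the other amino group carries no label and stays on C5 throughout. I see no ring in the drawn molecule. I count the bonds to hydrogen: three in the methyl group, two in each amino group, seven altogether. Now the right side. `C[C:1]#[C:5]N` keeps the methyl group on C1 and the unlabelled amino group on C5. `N#[C:3][NH2:9]` holds C3 and N9 joined, with the cyano nitrogen still on C3; it is cyanamide. I commit to the bond list. N9-C3 forms. C1-C3 breaks. C5-N9 breaks. C5-C1 rises from a double bond to a triple bond. One bond forms and two break. I trace the reacting atoms: C1 to C3, C3 to N9, N9 to C5, C5 back to C1. They form a ring of four atoms at the transition state. In words: the amino nitrogen picks up the cyano carbon, the pair leaves, and an alkyne stays. All four ring atoms are carbon or nitrogen. Every one of the seven bonds to hydrogen is there on both sides of the arrow, each on the atom that held it.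

All barriers here stand at ωB97M-V/def2-TZVP on geometries from B3LYP-D3(BJ)/def2-SVP in the gas phase; each barrier is counted from the minimum at the reactant end of the path. Zero-point and thermal terms come from a frequency calculation at B3LYP-D3(BJ)/def2-SVP, at 298.15 K. For the first reaction, in kcal/mol: 97.6 in electronic energy, 94.5 with zero-point energy, 94.7 as an enthalpy, 93.7 as a free energy (harmonic, 1 atm), 94.2 as a free energy (low modes after Grimme, 1 M).

The second reaction also starts from one molecule, `[H]/N=[CH:7]/[CH2:4][OH:2]`. It is a short chain. At one end stands an imine: a nitrogen with one hydrogen, doubly bonded to C7, and C7 carries one hydrogen of its own. C7 is joined to C4, a methylene carbon. C4 is joined to O2, and O2 carries H2, a hydroxyl group. I see no ring in this drawing either. Bonds to hydrogen: one on the imine nitrogen, one on C7, two on C4, one on O2, five altogether. The right side: `[O:2]=[CH2:4]` is formaldehyde, built from C4 and O2. `N=[CH2:7]` is the imine fragment, and C7 now carries the former H2 next to its old hydrogen. The bond list. C7-H2 forms. O2-H2 breaks. C4-C7 breaks. C4-O2 rises to a double bond. Again one bond forms and two break. I trace the reacting atoms: C7 to C4, C4 to O2, O2 to H2, H2 to C7. They form a ring of four atoms at the transition state, and one corner is a hydrogen. In words: the hydroxyl hydrogen crosses to the imine carbon, the chain parts between the two carbons, and a carbonyl group appears that was absent at the start.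

The barrier of the second reaction, kind by kind, in kcal/mol: 98.3 (electronic energy), 92.7 (with zero-point energy), 92.8 (enthalpy), 92.6 (free energy, harmonic, 1 atm), 92.5 (free energy, low modes after Grimme, 1 M). From 1 atm to 1 M neither free-energy barrier moves: in each reaction one species becomes one saddle point. What is left of the last step once the standard state is set aside, +0.5 in the first reaction and -0.1 kcal/mol in the second, is the low modes' treatment after Grimme.

Now I lay the drawings side by side. Alike: each has a single molecule on the left and two on the right. Each has one bond that forms, two that break, and one that goes up in order. In each the reacting atoms form a ring of four. In each a multiple bond appears in one fragment while a group moves over to the other fragment. Different: many things. The first reaction moves a cyano carbon onto an amino nitrogen; the second reaction moves a hydrogen from oxygen onto carbon. The first reaction contains carbon, nitrogen and hydrogen; the second reaction has an oxygen too. The first reaction ends with a triple bond between carbons, the second reaction with a carbonyl group. The groups that look on differ too: a methyl group and an amino group there, an imine nitrogen with its hydrogen here.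

Sorting the pair by what the drawings show, in the second reaction a hydrogen is among the atoms whose bonds form or break, in the first reaction none is; both start from one molecule and end as more than one. For the cyano transfer and the hydrogen transfer set next to each other, in electronic energy the two barriers lie within 1.0 kcal/mol of each other; in free energy (low modes after Grimme, 1 M) the first reaction's is the higher by 1.7 kcal/mol. Take my fragmentation through C1, C3, N9 and C5: among the 2,894 reactions from one molecule with no hydrogen among the atoms whose bonds form or break, whose changing bonds close a ring of four, the zero-point step has a median of -1.9 and its first and last tenth at -3.3 and -0.8 kcal/mol: the first reaction's, -3.1 kcal/mol, lies between these two tenths. Next, the hydroxyl hydrogen H2 going to C7: -5.6 kcal/mol is the second reaction's zero-point step; the 107 reactions from one molecule, where a hydrogen goes from oxygen to carbon, have a median of -4.3, with the first tenth at -5.5 and the last at -3.0 kcal/mol: it lies below the first. With both fragmentations in view, adding zero-point energy moves the second reaction's barrier by -5.6 and the first reaction's by -3.1 kcal/mol: the second reaction's step is the lower by 2.5 kcal/mol. Back to the bonds to hydrogen that I counted off the drawings: above 2,500 cm-1 the first reaction has seven modes in the reactant and seven at the saddle point, the second five and four; in both the first count equals the number of bonds to hydrogen atoms; the second reaction has one such mode fewer at its saddle point and one bond to hydrogen that breaks, O2-H2; the first reaction has none fewer and none that breaks. Keeping O2-H2 of the second reaction in mind, of the two zero-point steps the modes above 2,500 cm-1 give -0.5 in the first reaction and -5.9 kcal/mol in the second, 5.4 kcal/mol apart, the lower in the second reaction; all other modes together give -2.6 in the first and +0.3 kcal/mol in the second. For my pair, one cyano transfer and one hydrogen transfer, the zero-point step is the lower where a hydrogen is among the atoms whose bonds form or break, as in 78 of 100 pairs of this kind. The modes above 2,500 cm-1 are the stretches of the bonds to hydrogen; in the second reaction the hydrogen whose bond breaks has no such stretch at the saddle point, and that stretch's zero-point energy comes off the barrier.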